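A: On seeing `c1cccc2nc([nH]c12)NCCN(CC)Cc1[c:1](c(F)cc(c1)F)[O-:8].c1cc(F)ccc1[CH2:3][Br:5]>>c1(cc(F)cc([c:1]1[O:8][CH2:3]c1ccc(F)cc1)F)CN(CC)CCNc1nc2c([nH]1)cccc2.[Br-:5]` the forecaster reasoned that O8 would attack C3 from the back side while bromide would leave.

B: The change drawn is a substitution of halide by an aryloxide. What would the attacking oxygen bring to that?

A: The forecaster judged the aryloxide to be a delocalized and soft anion. It argued that the ortho fluorine would weaken the anion further.

B: And the long flexible side chain on the ring?

A: The forecaster pictured that chain folding back until its N-H hydrogens reach O8. It reasoned that part of this contact would be lost at the transition state. That loss should raise the barrier.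

B: What would push the other way?

A: The forecaster thought the benzylic carbon a good electrophile. It expected the neighbouring ring to stabilize the transition state by overlap with the p-like orbital at C3. It also counted bromide as a good leaving group. The same chain hydrogens might stabilize the departing bromide and offset some of the penalty.

B: And the shape of the transition state?

A: The forecaster expected an exothermic step since a strong carbon-oxygen bond forms. It concluded that the transition state should be somewhat early to central. The forecaster expected a stretched C3-Br5 bond and an O8-C3 distance well above its final length.

B: On to the calculation. What is its setting?

A: Energies are gas-phase electronic energy, counted from the partners' complex, unless noted. The source of both energies and geometries is OrbMol v2, which is a neural network potential.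

B: How high is the step?

A: The calculation arrives at a barrier of 14.6 kcal/mol. The blind forecast of 10.5 kcal/mol for the barrier turned out 4.1 kcal/mol too low. The barrier is that of a single starting conformer.

B: What does the geometry around C3 look like?

A: The optimised structure shows an angle O8-C3-Br5 of 166° at the saddle. Wiberg bond orders and charges are from GFN2-xTB.

B: And the bonds at the oxygen and the bromine?

A: The calculation reports an O8-C3 bond order of 0.28 at the transition state and a C3-Br5 bond order of 0.51. Beside these stands a C1-O8 bond order of 1.32.

B: What lengths belong to C3-Br5?

A: Computed values are C3-Br5 measuring 1.97 Å in the path's first minimum and C3-Br5 measuring 2.43 Å in the transition state. The forecast of 2.37 Å for C3-Br5 ended up 0.06 Å too short.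

B: And O8-C3, the new bond?

A: Its computed values are O8-C3 measuring 1.46 Å at the product end and O8-C3 measuring 2.07 Å at the saddle. The forecast of 2.02 Å for O8-C3 was 0.05 Å too short. The potential imitates ωB97M-V with def2-TZVPD.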